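What stands at the reactant end of the path, before any bond has started to change? Two molecules, drawn on the left of this reaction: `CC(=O)/[CH:5]=[N+:4](/C)[O-:3].CO[CH:7]=[CH2:2]>>CO[C@@H:7]1[O:3][N:4](C)[C@@H:5](C(C)=O)[CH2:2]1`. As drawn, from left to right, this step is a 1,3-dipolar cycloaddition of a nitrone to an alkene.

Which atoms of the nitrone take part? The nitrone is `CC(=O)/[CH:5]=[N+:4](/C)[O-:3]`, and its reacting unit runs C5, N4, O3. C5 is joined to N4 by a double bond, N4 carries the formal positive charge, and O3, bound to N4, carries the formal negative charge. Two ends are open to a partner, C5 and O3, with N4 between them.

What do these atoms bear? N4 bears a methyl group. C5 bears one hydrogen and an acetyl group, whose carbonyl carbon is attached directly to C5. O3 bears nothing beyond its bond to N4.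

What does the alkene bring? The alkene is `CO[CH:7]=[CH2:2]`, methyl vinyl ether. Its double bond joins C7 and C2. C7 bears a hydrogen and the methoxy group, whose oxygen is attached directly to C7. C2 is a methylene end with no further group on it.

Which bonds change as drawn? Two new bonds appear between the molecules. C5-C2 forms, joining the acetyl-bearing carbon of the nitrone to the methylene end of the alkene. O3-C7 forms, joining the nitrone oxygen to the methoxy-bearing carbon. Inside the partners, C5-N4 drops to a single bond, and C2-C7 drops to a single bond. No bond breaks as drawn.

What comes out at the other end? The product is `CO[C@@H:7]1[O:3][N:4](C)[C@@H:5](C(C)=O)[CH2:2]1`, an isoxazolidine. Its ring runs C7, O3, N4, C5, C2 and back to C7. The formal charges on N4 and O3 are gone. N4 keeps its methyl group, C5 keeps its acetyl group, C7 keeps its methoxy group, and C2 is now a methylene group between C5 and C7. C5 and C7 are both drawn as stereocentres.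

What shape does the step pass through? At the saddle point the reacting atoms form a ring of five atoms, and the transition state is endo, with the acetyl carbonyl group s-trans to the reacting C5-N4 double bond.

Counted from the complex of the two partners, the energies are electronic, at B3LYP-D3(BJ)/def2-SVP in the gas phase; how far a bond has come is measured by the share made of its change in Wiberg bond order from end to end of the path. 14.8 kcal/mol up to the saddle point, -25.1 kcal/mol from end to end of the path. The saddle point in numbers: C5-C2 2.13 Å (bond order 0.42) and O3-C7 2.15 Å (bond order 0.32).

The 415 steps of its class, computed alike, have a median of 39% for how far the two forming bonds have come at the saddle point, and eight of ten lie between 30% and 42%; here it is 38% on the mean: this step lies inside that span. Halved at the median of their reaction energies, -20.9 kcal/mol, these steps show a median of 37% at the saddle points of the more downhill half and of 41% in the other half: in this class the bonds have come less far at the saddle points of the more downhill steps; this step is of the more downhill half. Three classes computed alike, in the order of their median reaction energies, each with that median and with the median of how far the bonds have come at its saddle points: a 1,3-dipolar cycloaddition of a sulfine (a thiocarbonyl oxide) to an alkyne, 405 steps: -57.5 kcal/mol, 30%; this step's class, 415 steps: -20.9 kcal/mol, 39%; a 1,5-shift of an acyl group between the two oxygens of an enol ester of a 1,3-dicarbonyl compound, 73 steps: +0.3 kcal/mol, 50%. Eight of ten or more of the steps of this step's class keep within 9 points of its median; allow for as much on a next step of the class; less far the more downhill that next step is. At the more reliable ωB97M-V/def2-TZVP the median reaction energy for the 1,3-dipolar cycloaddition of a sulfine to an alkyne would be about -50 kcal/mol in place of -57.5 kcal/mol.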